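Which number do I quote as "the barrier" of this step, when several are going around?

Good question, and we start with the molecule. The reaction as drawn is `CCC(=O)/[CH:6]=[CH:4]/[CH2:5][Si:3](F)(F)F>>CCC(=O)[C@H:6]([CH:4]=[CH2:5])[Si:3](F)(F)F`. On the left, the trifluorosilyl group sits on C5, a methylene end. C5 is bonded to C4, C4 is joined by a double bond to C6, and C6 carries the carbonyl group, which bears an ethyl group. On the right, Si3 sits on C6, next to that carbonyl group. So Si3-C5 breaks and Si3-C6 forms in the same step, C4-C6 drops to a single bond and C5-C4 rises to a double bond. The step drawn here, read from left to right, is a 1,3-silyl shift of an allylsilane.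

How high does the saddle point between these two structures stand? And how far does that height move when we change the kind of energy, the level or the medium?

Let us fix our terms: what follows is electronic energy at ωB97M-V/def2-TZVP on geometries from B3LYP-D3(BJ)/def2-SVP in the gas phase, with each barrier counted from the reactant at its lowest located minimum, wherever nothing else is named. On those terms, the step has a 42.1 kcal/mol barrier at ωB97M-V/def2-TZVP//B3LYP-D3(BJ)/def2-SVP in the gas phase, in electronic energy, above the reactant at its lowest located minimum. That is our starting number.

Now walk through the kinds of energy, one at a time, on the same saddle point. Zero-point energy comes in, and the step shows a 41.4 kcal/mol barrier at ωB97M-V/def2-TZVP//B3LYP-D3(BJ)/def2-SVP in the gas phase, in electronic energy with zero-point energy, above the reactant at its lowest located minimum. Moving on, the calculation gives a 40.9 kcal/mol barrier at ωB97M-V/def2-TZVP//B3LYP-D3(BJ)/def2-SVP in the gas phase, in enthalpy, above the reactant at its lowest located minimum. Then the step carries a 43.4 kcal/mol barrier at ωB97M-V/def2-TZVP//B3LYP-D3(BJ)/def2-SVP in the gas phase, in free energy (harmonic, 1 atm), above the reactant at its lowest located minimum.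

The vibrations can also be treated another way. The treatment of low modes after Grimme gives each vibration an entropy between that of a harmonic oscillator and that of a free rotor, closer to the rotor the softer the vibration, and it leaves zero-point energy and enthalpy harmonic. With that treatment, the step has a 42.6 kcal/mol barrier at ωB97M-V/def2-TZVP//B3LYP-D3(BJ)/def2-SVP in the gas phase, in free energy (low modes after Grimme, 1 atm), above the reactant at its lowest located minimum.

The standard state is the last change among the kinds of energy. In the harmonic treatment, the step shows a 43.4 kcal/mol barrier at ωB97M-V/def2-TZVP//B3LYP-D3(BJ)/def2-SVP in the gas phase, in free energy (harmonic, 1 M), above the reactant at its lowest located minimum. With the low modes treated as described, it shows a 42.6 kcal/mol barrier at ωB97M-V/def2-TZVP//B3LYP-D3(BJ)/def2-SVP in the gas phase, in free energy (low modes after Grimme, 1 M), above the reactant at its lowest located minimum.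

Now keep every geometry as it is and change only the level. The barrier in electronic energy above the reactant at its lowest located minimum in the gas phase, always with the saddle point and the minima on both sides as optimised at B3LYP-D3(BJ)/def2-SVP, comes to 41.7 kcal/mol at B3LYP-D3(BJ)/def2-SVP, 44.5 kcal/mol at B3LYP-D3(BJ)/def2-TZVP, 41.0 kcal/mol at M06-2X/6-311+G(d,p), 38.0 kcal/mol at PBE0-D3(BJ)/def2-SVP and 42.1 kcal/mol at ωB97M-V/def2-TZVP. Each of these can be set against the geometries' own level. In the calculation, going from B3LYP-D3(BJ)/def2-SVP to B3LYP-D3(BJ)/def2-TZVP//B3LYP-D3(BJ)/def2-SVP, in electronic energy in the gas phase, raises the barrier, counted from the reactant at its lowest located minimum, by 2.8 kcal/mol. Next, going from B3LYP-D3(BJ)/def2-SVP to M06-2X/6-311+G(d,p)//B3LYP-D3(BJ)/def2-SVP, in electronic energy in the gas phase, moves the barrier, counted from the reactant at its lowest located minimum, by 0.7 kcal/mol: the two values count as about the same. And going from B3LYP-D3(BJ)/def2-SVP to PBE0-D3(BJ)/def2-SVP//B3LYP-D3(BJ)/def2-SVP, in electronic energy in the gas phase, lowers the barrier, counted from the reactant at its lowest located minimum, by 3.7 kcal/mol.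

Last comes the medium. In the calculation, at B3LYP-D3(BJ)/def2-SVP, in electronic energy, a conductor-like polarizable continuum model of acetonitrile in place of the gas phase moves the barrier, counted from the reactant at its lowest located minimum, by 0.3 kcal/mol: the two values count as about the same. Next, at B3LYP-D3(BJ)/def2-SVP, in electronic energy, the SMD (solvation model based on density) continuum model of acetonitrile in place of the gas phase moves the barrier, counted from the reactant at its lowest located minimum, by 0.2 kcal/mol: the two values count as about the same. Then, at B3LYP-D3(BJ)/def2-SVP, in electronic energy, a conductor-like polarizable continuum model of toluene in place of the gas phase moves the barrier, counted from the reactant at its lowest located minimum, by 0.2 kcal/mol: the two values count as about the same. And finally, at B3LYP-D3(BJ)/def2-SVP, in electronic energy, the SMD (solvation model based on density) continuum model of toluene in place of the gas phase moves the barrier, counted from the reactant at its lowest located minimum, by 0.3 kcal/mol: the two values count as about the same.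

Now to where the step ends. The step shows a reaction energy of 3.5 kcal/mol at B3LYP-D3(BJ)/def2-SVP in the gas phase, in electronic energy, between the minima at the two ends of the path. The path shows a reaction energy of 3.7 kcal/mol at ωB97M-V/def2-TZVP//B3LYP-D3(BJ)/def2-SVP in the gas phase, in electronic energy, between the minima at the two ends of the path.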